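Notes to self, the reaction as drawn: `C[CH2:3][CH:6](N)[NH:7]N.[H]/[N:2]=[N:9]/[H]>>C[CH2:3][NH:9][NH2:2].N/[N:7]=[CH:6]\N`.

The forecaster pictured a group transfer through a six-membered cyclic arrangement. Partner A is `C[CH2:3][CH:6](N)[NH:7]N`, which bears C3, C6, N7 and H7, and partner B is `[H]/[N:2]=[N:9]/[H]`, which bears N2 and N9. In partner A, C6 carries the ethyl chain through C3, an amino group and N7, and N7 carries H7 and a further amino group. Partner B is just N2 and N9 joined by a double bond, with one hydrogen on each nitrogen. The products as drawn are `C[CH2:3][NH:9][NH2:2]`, which holds C3 on N9 and the former H7 on N2, and `N/[CH:6]=[N:7]\N`, which holds the double bond between C6 and N7.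

Bookkeeping, read straight off the drawings: C3-N9 and N2-H7 form, while C3-C6 and H7-N7 break. C6-N7 rises to a double bond and N9-N2 drops to a single bond. Walking round the reacting atoms gives C3, C6, N7, H7, N2, N9 and back to C3, a ring of six atoms.

The forecaster reasoned that alkyl migration of this kind would be intrinsically costly. The forecaster argued that the carbon-carbon bond was strong and nonpolar. It reasoned that C3 would have to pass through a poorly stabilized bridging position between C6 and N9. The forecaster expected a push from the nitrogen lone pairs on C6. The forecaster thought partner B an eager acceptor with a weak pi bond to trade. The forecaster expected a central transition state. Both carbon bonds should be long there. H7 should be shared fairly evenly between N7 and N2. The forecaster reasoned that two nitrogens of similar basicity would hold a hydrogen roughly equidistant. H7 should stay slightly closer to N7 than to N2. The forecaster expected the hydrogen side to run slightly early because the carbon motion would lag. The forecaster concluded that the carbon migration would set the height of the barrier.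

That is everything the structures alone offered. Now the calculation, beginning with the hydrogen.

Take the hydrogen's old bond: the path opens with H7-N7 measuring 1.02 Å at the reactant end of the path. The optimised structure then has H7-N7 measuring 1.10 Å at the transition state. The forecast of 1.25 Å for H7-N7 is 0.15 Å longer than the calculated value.

The forming bond on N2 comes next. For the finished bond, the path closes with N2-H7 measuring 1.03 Å at the product end of the path. The saddle point has N2-H7 measuring 1.54 Å at the transition state. The forecast of 1.35 Å for N2-H7 is 0.19 Å shorter than the calculated value.

The migrating carbon is the other half of the ring. Its old bond opens the path with C3-C6 measuring 1.54 Å at the reactant end of the path, and the saddle point has C3-C6 measuring 2.59 Å at the transition state. Its new bond appears in the same structure with C3-N9 measuring 2.30 Å, and the path closes with C3-N9 measuring 1.46 Å at the product end of the path.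

Bond orders come in now, and by bond order is meant the Wiberg bond order in the IAO basis, by charge the IAO charge, at B3LYP-D3(BJ)/def2-SVP. The two bonds that keep their atoms throughout come out with C6-N7 with a bond order of 1.38 at the transition state and N9-N2 with a bond order of 1.60. For the hydrogen, H7-N7 stands at 28% of its change in bond order, and N2-H7 stands at 26% of its change in bond order. For the carbon, C3-C6 stands at 74% of its change in bond order, and C3-N9 stands at 35% of its change in bond order. The forecast that the carbon motion would lag does not hold: by this measure the carbon is further along than the hydrogen. On average the four forming and breaking bonds stand at 41% of their change in bond order. The blind forecast that the transition state would be central holds: the saddle point is central.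

Now the sequence of events. Along the path H7-N7 and N2-H7 change together. Along the path C3-C6 changes before C3-N9. The path has a single stage.

Then the charge on each partner. Partner A has given up 0.19 e of charge at the transition state, and partner B has taken up 0.19 e of charge at the transition state. The migrating carbon opens with -0.26 e on C3 at the reactant end of the path and reaches -0.42 e on C3 at the transition state. The receiving nitrogen opens with -0.27 e on N2 at the reactant end of the path and reaches -0.37 e on N2 at the transition state. On the frontier orbitals of the two partners, the gap from the HOMO of partner B to the LUMO of partner A at B3LYP-D3(BJ)/def2-SVP, 7.4 eV, is larger than the gap from the HOMO of partner A to the LUMO of partner B at B3LYP-D3(BJ)/def2-SVP, 4.3 eV.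

Energies close these notes. Energies are given in electronic energy at ωB97M-V/def2-TZVP//B3LYP-D3(BJ)/def2-SVP in the gas phase, unless something else is named, and a barrier is counted from the separated molecules. Overall the step has a reaction energy in electronic energy between the separate, relaxed molecules of the two sides at ωB97M-V/def2-TZVP//B3LYP-D3(BJ)/def2-SVP in the gas phase that comes to -10.3 kcal/mol. Keeping the structures of the saddle point and of the minima on both sides as B3LYP-D3(BJ)/def2-SVP gave them, the barrier in electronic energy above the separated molecules in the gas phase is 56.2 kcal/mol at B3LYP-D3(BJ)/def2-SVP, 71.2 kcal/mol at M06-2X/def2-TZVP and 73.5 kcal/mol at ωB97M-V/def2-TZVP. The blind forecast of 42.0 kcal/mol for the barrier in electronic energy above the separated molecules at ωB97M-V/def2-TZVP//B3LYP-D3(BJ)/def2-SVP in the gas phase lies 31.5 kcal/mol under the calculated value.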